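Notes to self on this step: `c1ccc2c([C@H](Oc3c(ccc(c3)F)C)[C@](C[N:4](C)CCC[CH2:5][Br:9])(C2)O)c1>>c1c2c([C@H](Oc3c(ccc(F)c3)C)[C@](C[N+:4]3(C)[CH2:5]CCC3)(C2)O)ccc1.[Br-:9]`.

Seeing the structures, the forecaster reasoned that a neutral molecule would turn into an ion pair here, with nothing around to stabilise the developing charges. It expected that charge separation to push the barrier up. What happens here is a ring closure in which an amine displaces bromide from its own chain. As drawn, N4 carries a methyl group and a four-carbon chain that ends in C5 and Br9. The product holds a five-membered ring around a positive nitrogen, with bromide as a separate ion.

Several features should pull the barrier down, in the forecaster's view. Closing a five-membered ring was thought to cost little entropy, since only a few rotors would freeze. The forecaster judged N4 a good nucleophile with its three alkyl groups. The primary carbon C5 and the good leaving group bromide should help too. The tether would bend the nitrogen, carbon and bromine arrangement somewhat away from linear, and that should add some cost. The forecaster pictured the tertiary hydroxyl group giving up a contact with N4 and reorienting toward the departing bromide; it expected these effects to partly cancel. The forecaster concluded with a single figure for the barrier. On the lengths, the forecaster reasoned that charge separation would demand much stretching of C5-Br9 before the ion pair could be stabilised. The forecaster expected N4-C5 to remain clearly longer than in the product.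

The origin of the coordinates and energies is the neural network potential OrbMol v2. Energies are gas-phase free energy (Grimme's treatment of low modes, at 298 K and 1 atm), counted from the reactant-side minimum, except where stated. The calculation returns a 25.5 kcal/mol barrier. The blind guess of 24.0 kcal/mol for the barrier ended up 1.5 kcal/mol too low. The step as drawn carries a reaction energy of -2.9 kcal/mol, from start to end of the path, the products staying together as an ion pair. The path was followed from one starting conformer.

Now the bonds. The bond orders are of Wiberg's kind, from GFN2-xTB. The optimised structure has N4-C5 with a bond order of 0.31 in the transition structure and C5-Br9 with a bond order of 0.57. For the ring bond, the computed structure gives N4-C5 of length 1.51 Å at the path's end. Against that stands N4-C5 measuring 2.07 Å in the transition state. The forecast of 2.10 Å for N4-C5 lay 0.03 Å too long. The bond to bromine shows C5-Br9 of length 1.95 Å at the start of the path, and then comes C5-Br9 measuring 2.48 Å at the saddle. The forecast of 2.50 Å for C5-Br9 ended up 0.02 Å too long. The potential mimics ωB97M-V with def2-TZVPD.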